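`CC(=O)c1ccc(-c2cc[c:8]([N+:2]#[C-:3])cc2)cc1`

As drawn, the reacting atoms sit in an isocyanide group, and the ring carbon C8 of a biphenyl skeleton bears that group, with an acetyl group on the second ring: `CC(=O)c1ccc(-c2cc[c:8]([N+:2]#[C-:3])cc2)cc1>>CC(=O)c1ccc(-c2cc[c:8]([C:3]#[N:2])cc2)cc1`. As drawn, from left to right, this step is a rearrangement of an isocyanide to a nitrile. The reactant, `[C-:3]#[N+:2][c:8]1ccc(-c2ccc(C(C)=O)cc2)cc1`, is a ketone of the biphenyl family: two benzene rings joined by one carbon-carbon bond, each ring with one substituent. Each substituent stands para to that ring-ring bond. C8 is a ring carbon with two ring neighbours, each of them bearing a hydrogen, and C8 itself bears none; its third bond runs to N2. N2 stands between C8 and C3 and carries a formal positive charge. C3 is the end atom of the group, bonded to N2 alone by a triple bond, and carries a formal negative charge. The product, `CC(=O)c1ccc(-c2cc[c:8]([C:3]#[N:2])cc2)cc1`, is a nitrile, a biphenyl ketone with a cyano group at C8. There the order of the two atoms is reversed: C3 stands between C8 and N2, and N2 is the end atom. Neither atom carries a formal charge in the product. On the product side C8-C3 is the new bond. C8-N2 breaks. The geometries come from B3LYP-D3(BJ)/def2-SVP and stay the same at both levels; all energies are electronic energies in the gas phase; by reaction energy is meant the difference between the reactant and the product, each at its lowest located minimum. This step's reaction energy reads -19.3 kcal/mol at B3LYP-D3(BJ)/def2-SVP and -20.9 kcal/mol at B3LYP-D3(BJ)/def2-TZVP: a shift of -1.6 kcal/mol. Within the class, over 192 counted steps, the shift has a median of -1.6 kcal/mol, eight of ten from -1.7 kcal/mol to -1.3 kcal/mol; this step, one of those counted, lies inside that span. For a further step of this class, the class's rule gives that step's reaction energy at B3LYP-D3(BJ)/def2-TZVP as the one at B3LYP-D3(BJ)/def2-SVP less 1.6 kcal/mol, give or take 0.3 kcal/mol, that span's farthest reach from its median; such a margin covers the move from one level to the other and says nothing of the error left at the second. On this step -19.3 kcal/mol less 1.6 kcal/mol gives -20.9 kcal/mol, which is the value computed at B3LYP-D3(BJ)/def2-TZVP to the tenth.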